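At the transition state of this step, has either of the two new bonds come further than the other? The reaction as drawn is `CC[C:8]#[N+:6][CH2-:3].CN(C)[C:4]#[N:9]>>CC[C:8]1=[N:6][CH2:3][N:9]=[C:4]1N(C)C`. The step drawn here, read from left to right, is a 1,3-dipolar cycloaddition of a nitrile ylide to a nitrile. Partner A is `[CH2-:3][N+:6]#[C:8]CC`, which bears C3, N6 and C8, and partner B is `CN(C)[C:4]#[N:9]`, which bears C4 and N9. In partner A, C3 is a methylene end with a formal negative charge, bonded to N6, which has a formal positive charge; N6 is joined by a triple bond to C8, and C8 bears an ethyl group. In partner B, C4 is joined by a triple bond to N9 and bears a dimethylamino group. Two bonds have to form: C8-C4 forms between the two carbons that bear the substituents, and C3-N9 forms between the methylene end and the nitrile nitrogen. No bond is drawn as breaking. C4-N9 is drawn triple in partner B and double in the product, and N6-C8 likewise goes from triple in partner A to double in the product. The product holds a five-membered ring with two double bonds, and the ethyl and dimethylamino groups stand on neighbouring ring carbons. How long are the new contacts at the saddle point, how far has each bond come, which partner gives up electrons, and how high is the climb? The optimised transition state has lengths of 2.39 Å for C8-C4 and 2.34 Å for C3-N9 at the transition state. For comparison, the calculation has a C8-C4 distance of 1.51 Å at the product end of the path and a C3-N9 distance of 1.44 Å. For what follows, bond orders are Wiberg bond orders in the IAO basis and charges are IAO charges, at B3LYP-D3(BJ)/def2-SVP. C8-C4 stands at 23% of its change in bond order at the transition state, and C3-N9 stands at 20% of its change in bond order. C8-C4 and C3-N9 are about equally far along at the transition state. On average the two forming bonds stand at 22% of their change in bond order at the transition state. Within the partners, the optimised structure has C4-N9 with a bond order of 2.49 and C3-N6 with a bond order of 1.55. The transition state is early. The path runs in one stage. For the frontier orbitals, the gap from the HOMO of partner B to the LUMO of partner A at B3LYP-D3(BJ)/def2-SVP, 6.6 eV, is larger than the gap from the HOMO of partner A to the LUMO of partner B at B3LYP-D3(BJ)/def2-SVP, 6.3 eV. Partner A has given up 0.16 e of charge at the transition state, and partner B has taken up 0.16 e of charge at the transition state. The remaining questions concern energy. Energies are given in electronic energy with zero-point energy at ωB97M-V/def2-TZVP//B3LYP-D3(BJ)/def2-SVP in the gas phase, unless something else is named, and a barrier is counted from the complex of the two partners. The calculation gives a 13.8 kcal/mol barrier in electronic energy with zero-point energy above the complex of the two partners at ωB97M-V/def2-TZVP//B3LYP-D3(BJ)/def2-SVP in the gas phase. The step ends with a -62.0 kcal/mol reaction energy in electronic energy with zero-point energy between the minima at the two ends of the path at ωB97M-V/def2-TZVP//B3LYP-D3(BJ)/def2-SVP in the gas phase.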